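`CC(C)[C:3]#[N+:8][CH2-:6].COC(=O)[C:7]#[N:1]`

Student: For this reaction, where does the transition state lie on the path, and how high is the barrier that it sets?

Tutor: The bonds to look at are C3-C7 and C6-N1, both to be made in `CC(C)[C:3]#[N+:8][CH2-:6].COC(=O)[C:7]#[N:1]>>COC(=O)[C:7]1=[N:1][CH2:6][N:8]=[C:3]1C(C)C`, and none of the drawn bonds breaks. Let us read the left side with care. In the nitrile ylide, C3 carries the isopropyl group and is joined to N8, and N8 is joined to the methylene carbon C6; N8 bears a formal positive charge and C6 a formal negative one. So N8 stands in the middle of a chain of three atoms, with C3 and C6 at its ends. In the other reactant, C7 carries the ester group and is joined to N1, the nitrogen of the cyano group.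

Now the right side. The drawn product holds a five-membered ring. Read that ring round from C7: N1, then C6, then N8, then C3, and back to C7. C3 keeps the isopropyl group and C7 keeps the ester group. C7-N1 and C3-N8 are each drawn as a triple bond on the left and as a double bond on the right.

As drawn, from left to right, this step is a 1,3-dipolar cycloaddition of a nitrile ylide to a cyano group.

Two conventions come in here, ahead of any number. Energies are given in electronic energy at B3LYP-D3(BJ)/def2-SVP in the gas phase and a barrier is counted from the complex of the two partners, unless something else is named. The bond orders are of Wiberg's kind, in the IAO basis.

Take C3 and C7, then C6 and N1: 2% of the way along the stretch of the path in which the bonds change, the electronic energy at B3LYP-D3(BJ)/def2-SVP in the gas phase lies 2.2 kcal/mol above the complex of the two partners; C3-C7 measures 2.59 Å (bond order 0.07), C6-N1 measures 2.80 Å (0.07).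

Where does the transition state lie? The transition state comes at 35% of the stretch of the path in which the bonds change. How far along are the two forming bonds there? The two forming bonds have made 21% of their change in bond order at the transition state, on average: by that measure (under 40% early, over 60% late) it is early; where it lies on the way, in per cent of the stretch, is another measure. And how high is the barrier? The calculation finds a 5.2 kcal/mol barrier above the complex of the two partners, in electronic energy at B3LYP-D3(BJ)/def2-SVP in the gas phase. Beside it stands a 6.4 kcal/mol barrier above the complex of the two partners, in electronic energy at ωB97M-V/def2-TZVP//B3LYP-D3(BJ)/def2-SVP in the gas phase. The path has a single stage.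

Back to C3-C7 and C6-N1 once more: 98% of the way along the stretch of the path in which the bonds change, the electronic energy at B3LYP-D3(BJ)/def2-SVP in the gas phase lies 49.1 kcal/mol below the complex of the two partners; C3-C7 measures 1.57 Å (bond order 0.97), C6-N1 measures 1.55 Å (0.95). From the point at 98% of that stretch the energy has 10.1 kcal/mol yet to fall to the minimum at the product end of the path. The whole path comes to a reaction energy of -59.2 kcal/mol between the minima at the two ends of the path, in electronic energy at B3LYP-D3(BJ)/def2-SVP in the gas phase.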